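`C[C:7]([CH:4]=[CH2:1])=[CH2:6].c1coc(C[CH:9]=[O:3])c1`

What happens to the barrier when the group on C7 of the diene is swapped, and what else changes from member to member?

Let us begin with the drawing, taking the methyl member as our model: `C[C:7]([CH:4]=[CH2:1])=[CH2:6].c1coc(C[CH:9]=[O:3])c1>>C[C:7]1=[CH:4][CH2:1][O:3][C@H:9](Cc2ccco2)[CH2:6]1`. Two molecules stand on the left. The diene is a chain of four carbons, C1, C4, C7 and C6, in which C1 and C6 are the two methylene ends and C7 carries the methyl group. The other molecule is an aldehyde: C9 bears a hydrogen, the doubly bonded O3, and a methylene that leads on to a furan ring. C1, C4 and C6 carry only hydrogens.

Now read across the arrow. Two bonds form, C6-C9 and C1-O3, and they close a ring of six atoms: C1, C4, C7, C6, C9 and O3. C9-O3 drops to a single bond, C6-C7 drops to a single bond, C4-C1 drops to a single bond, and C7-C4 rises to a double bond. All four members share these changes.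

What differs is the group on C7. The other three dienes are `[CH2:1]=[CH:4][C:7](=[CH2:6])C(F)(F)F` in the trifluoromethyl member, `[CH2:1]=[CH:4][C:7](=[CH2:6])C=O` in the formyl member and `[CH2:1]=[CH:4][C:7](=[CH2:6])C(C)=O` in the acetyl member, and the aldehyde stays the same throughout. C7 takes part in neither new bond, yet it is joined directly to C6, and C1 lies two bonds away from it. As drawn, the members fall into two pairs. In the methyl and trifluoromethyl members, the atom on C7 is a carbon holding three like atoms, hydrogen or fluorine. In the formyl and acetyl members, that atom is a carbonyl carbon with an oxygen of its own, and it holds a hydrogen in the formyl member and a methyl group in the acetyl member.

Does this pairing show up in the barriers? Before we look at any energy, note that the level is ωB97M-V/def2-TZVP//B3LYP-D3(BJ)/def2-SVP in the gas phase, the energies are given in electronic energy and a barrier is counted from the separated molecules, unless something else is named. How high is the climb for each member? In rising order of the barrier in electronic energy above the separated molecules at ωB97M-V/def2-TZVP//B3LYP-D3(BJ)/def2-SVP in the gas phase: the acetyl member, 19.6 kcal/mol; the formyl member, 22.4 kcal/mol, and the trifluoromethyl member, 22.6 kcal/mol, and the methyl member, 22.8 kcal/mol, about the same. The four barriers cover a range of 3.2 kcal/mol between the lowest and the highest value of the barrier in electronic energy above the separated molecules at ωB97M-V/def2-TZVP//B3LYP-D3(BJ)/def2-SVP in the gas phase in the series.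

Now look past the saddle point to the product. What reaction energy does each member have? In rising order of the reaction energy in electronic energy between the separate, relaxed molecules of the two sides at ωB97M-V/def2-TZVP//B3LYP-D3(BJ)/def2-SVP in the gas phase: the formyl member, -33.7 kcal/mol, and the acetyl member, -33.3 kcal/mol, and the trifluoromethyl member, -33.0 kcal/mol, about the same; the methyl member, -30.1 kcal/mol.

The next questions concern the transition state itself. Here bond orders are Wiberg bond orders in the IAO basis and charges are IAO charges, at B3LYP-D3(BJ)/def2-SVP. Where along the path does the transition state stand? The transition state is central in all four members. How far have the two forming bonds come? On average the two forming bonds stand at 42% of their change in bond order at the transition state of the methyl member, and on average the two forming bonds stand at 41% of their change in bond order at the transition state of the trifluoromethyl member. Turning to the pair with a carbonyl group on C7, on average the two forming bonds stand at 41% of their change in bond order at the transition state of the formyl member, and on average the two forming bonds stand at 41% of their change in bond order at the transition state of the acetyl member.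

How evenly do the bonds change in each member? In rising order of the synchronicity at the transition state: the acetyl member, 0.78, and the formyl member, 0.82, and the methyl member, 0.83, about the same; the trifluoromethyl member, 0.92. And which of the two new bonds has come further in the acetyl member? C6-C9 is further along than C1-O3 at the transition state of the acetyl member.

One atom remains to look at: C6, the reacting carbon joined to C7. What charge does it carry in each member? The calculation places a charge of -0.30 e on C6 at the transition state of the methyl member and a charge of -0.29 e on C6 at the transition state of the trifluoromethyl member. For the pair with the carbonyl group, C6 comes with a charge of -0.27 e on C6 at the transition state of the formyl member and a charge of -0.26 e on C6 at the transition state of the acetyl member.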